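`CC[C:1](C(=O)OC)=[N+:6]=[N-:3].c1cc([C:9]#[CH:5])ccn1`

Start with what sits on the reacting atoms. C1 carries an ethyl group and an ester group, and N6 stands next to it, with N3 at the end of the chain. In the other partner, C9 carries the pyridine ring and C5 carries one hydrogen. Here is the step as drawn: `CC[C:1](C(=O)OC)=[N+:6]=[N-:3].c1cc([C:9]#[CH:5])ccn1>>CC[C@:1]1(C(=O)OC)[N:6]=[N:3][CH:5]=[C:9]1c1ccncc1`.

As drawn, from left to right, this step is a 1,3-dipolar cycloaddition of a diazo compound to an alkyne.

What must change? C1-C9 forms, N3-C5 forms, C1-N6 drops to a single bond, and C5-C9 drops to a double bond. The product holds a five-membered ring.

What would you expect from the structures alone? The forecaster reasoned that the ester group on C1 would slow the addition. It expected the pyridine ring on C9 to make up part of that loss. The forecaster thought that the ethyl group on C1 would add a distortion cost at the quaternary centre. The reaction energy was expected to be negative. The forecaster judged that the new ring would cost the product little.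

Now, what do we mean by the barrier? To keep one convention in view, unless the sentence names something else, read every energy as electronic energy at ωB97M-V/def2-TZVP on geometries from B3LYP-D3(BJ)/def2-SVP in the gas phase and every barrier as measured from the separated molecules. The calculation assigns the step a barrier of 16.7 kcal/mol at ωB97M-V/def2-TZVP//B3LYP-D3(BJ)/def2-SVP in the gas phase, in electronic energy, above the separated molecules. For this first number, the blind forecast of 20.0 kcal/mol for the barrier in electronic energy above the separated molecules at ωB97M-V/def2-TZVP//B3LYP-D3(BJ)/def2-SVP in the gas phase proved 3.3 kcal/mol too high.

Where else can you start counting? The two partners also form a complex at the reactant end of the path, and that minimum is a zero of its own. Counted from there, the step has a barrier of 24.2 kcal/mol at ωB97M-V/def2-TZVP//B3LYP-D3(BJ)/def2-SVP in the gas phase, in electronic energy, above the complex of the two partners. You can put the same question at the level of the geometries. Counted from the complex of the two partners the barrier in electronic energy at B3LYP-D3(BJ)/def2-SVP in the gas phase is 10.2 kcal/mol higher than counted from the separated molecules. One caution: in a basis of this size each partner borrows the other's basis functions once the two are close, which lowers the complex and the transition state by a few kcal/mol against the separated molecules (basis-set superposition).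

Now keep the structures and change the method. Keeping the structures of the saddle point and of the minima on both sides as B3LYP-D3(BJ)/def2-SVP gave them, the barrier in electronic energy above the separated molecules in the gas phase is 12.2 kcal/mol at B3LYP-D3(BJ)/def2-SVP, 15.8 kcal/mol at B3LYP-D3(BJ)/def2-TZVP, 16.8 kcal/mol at M06-2X/6-311+G(d,p), 14.6 kcal/mol at PBE0-D3(BJ)/def2-TZVP and 16.7 kcal/mol at ωB97M-V/def2-TZVP. Take these one at a time. Set against B3LYP-D3(BJ)/def2-SVP, B3LYP-D3(BJ)/def2-TZVP//B3LYP-D3(BJ)/def2-SVP raises the barrier, counted from the separated molecules, by 3.6 kcal/mol; both barriers are in electronic energy in the gas phase. Next, set against B3LYP-D3(BJ)/def2-SVP, M06-2X/6-311+G(d,p)//B3LYP-D3(BJ)/def2-SVP raises the barrier, counted from the separated molecules, by 4.6 kcal/mol; both barriers are in electronic energy in the gas phase. Then, set against B3LYP-D3(BJ)/def2-SVP, PBE0-D3(BJ)/def2-TZVP//B3LYP-D3(BJ)/def2-SVP raises the barrier, counted from the separated molecules, by 2.4 kcal/mol; both barriers are in electronic energy in the gas phase.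

What happens when a continuum surrounds the molecules? The barrier, counted from the separated molecules, moves by 0.8 kcal/mol on the way from the gas phase into a conductor-like polarizable continuum model of acetonitrile, at B3LYP-D3(BJ)/def2-SVP, in electronic energy: the two values count as about the same. With the second model of that medium, the barrier, counted from the separated molecules, moves by 0.5 kcal/mol on the way from the gas phase into the SMD (solvation model based on density) continuum model of acetonitrile, at B3LYP-D3(BJ)/def2-SVP, in electronic energy: the two values count as about the same. Now turn to the other medium: the barrier, counted from the separated molecules, moves by 0.5 kcal/mol on the way from the gas phase into a conductor-like polarizable continuum model of toluene, at B3LYP-D3(BJ)/def2-SVP, in electronic energy: the two values count as about the same. Under its second model, the barrier, counted from the separated molecules, moves by 0.9 kcal/mol on the way from the gas phase into the SMD (solvation model based on density) continuum model of toluene, at B3LYP-D3(BJ)/def2-SVP, in electronic energy: the two values count as about the same.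

Where does the step lead? The path ends with a -36.8 kcal/mol reaction energy at B3LYP-D3(BJ)/def2-SVP in the gas phase, in electronic energy, between the minima at the two ends of the path. Then comes a -41.6 kcal/mol reaction energy at ωB97M-V/def2-TZVP//B3LYP-D3(BJ)/def2-SVP in the gas phase, in electronic energy, between the minima at the two ends of the path. Next stands a -50.1 kcal/mol reaction energy at ωB97M-V/def2-TZVP//B3LYP-D3(BJ)/def2-SVP in the gas phase, in electronic energy, between the separate, relaxed molecules of the two sides. The blind forecast of -36.0 kcal/mol for the reaction energy in electronic energy between the separate, relaxed molecules of the two sides at ωB97M-V/def2-TZVP//B3LYP-D3(BJ)/def2-SVP in the gas phase proved 14.1 kcal/mol too high.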